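Let us start with what sits on the reacting atoms, and put the whole thing on the board: `CC(=O)[CH:8]=[N+:6]=[N-:2].COC(=O)C[C:4]#[C:1]C>>COC(=O)C[C:4]1=[C:1](C)[C@H:8](C(C)=O)[N:6]=[N:2]1`. The diazo compound `CC(=O)[CH:8]=[N+:6]=[N-:2]` is the same molecule in every member of our series. Its C8 carries one hydrogen and an acetyl group, and it is bonded to N6, which is bonded in turn to the terminal N2. As drawn, N6 bears a formal plus and N2 a formal minus. On the other side we have a triple bond between C1 and C4. C1 carries a methyl group in all four members. C4 carries the group we vary.

Now let us read off what must happen. Two bonds form, C8-C1 and N2-C4, and a ring of five atoms closes through C8, N6, N2, C4 and C1. In the drawing C8-N6 drops to a single bond and C1-C4 drops to a double bond. We end with `COC(=O)C[C:4]1=[C:1](C)[C@H:8](C(C)=O)[N:6]=[N:2]1`, where the formal charges are gone, N6 and N2 stand side by side in the ring, and C8 is a ring carbon that still holds its hydrogen and its acetyl group.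

What differs, then, sits on C4, the atom that N2 reaches for. We can sort the four partners into two pairs. The first pair carries oxygen: `C[C:1]#[C:4]CC(=O)OC` has the (methoxycarbonyl)methyl group, with a methylene between C4 and the ester, and `C[C:1]#[C:4]C(OC)OC` has the dimethoxymethyl group, whose carbon on C4 holds two methoxy groups. The second pair is plain hydrocarbon: `C[C:1]#[C:4]C(C)(C)C` has the tert-butyl group, a carbon on C4 with three methyl groups, and `C[C:1]#[C:4]C1CCCC1` has the cyclopentyl group, joined to C4 through a ring carbon.

What would one guess from these drawings alone? The forecaster reasoned that a group on C4 that pulls electron density out of the triple bond should ease the approach. The forecaster thought that plain alkyl groups would work against it and take up room near N2. The forecaster expected the lowest barrier from the dimethoxymethyl group because its oxygens stand closest to C4. The (methoxycarbonyl)methyl group should come next because its ester stands further out. The cyclopentyl group should come third, and the tert-butyl group should come highest because its three methyl groups would press against the approaching nitrogen.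

Unless the sentence names something else, read every energy as electronic energy at ωB97M-V/def2-TZVP on geometries from B3LYP-D3(BJ)/def2-SVP in the gas phase and every barrier as measured from the complex of the two partners.

On the sequence of the four barriers, the blind forecast that the barriers would rise in the order the dimethoxymethyl member, the (methoxycarbonyl)methyl member, the cyclopentyl member and the tert-butyl member stays open: the calculation does not settle it: in rising order of the barrier in electronic energy above the complex of the two partners at ωB97M-V/def2-TZVP//B3LYP-D3(BJ)/def2-SVP in the gas phase: the (methoxycarbonyl)methyl member, 25.2 kcal/mol, and the tert-butyl member, 25.4 kcal/mol, and the cyclopentyl member, 25.7 kcal/mol, and the dimethoxymethyl member, 26.0 kcal/mol, about the same. In the calculation the spread across the series comes out as a range of 0.8 kcal/mol between the lowest and the highest value of the barrier in electronic energy above the complex of the two partners at ωB97M-V/def2-TZVP//B3LYP-D3(BJ)/def2-SVP in the gas phase in the series.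

Now the reaction energies. In rising order of the reaction energy in electronic energy between the minima at the two ends of the path at ωB97M-V/def2-TZVP//B3LYP-D3(BJ)/def2-SVP in the gas phase: the (methoxycarbonyl)methyl member, -44.0 kcal/mol; the tert-butyl member, -42.0 kcal/mol, and the cyclopentyl member, -41.9 kcal/mol, about the same; the dimethoxymethyl member, -40.3 kcal/mol.

Let us turn to the geometry of the saddle point and the two bonds that are forming there. For the pair that carries oxygen, the optimised structures show lengths of 2.26 Å for C8-C1 and 2.19 Å for N2-C4 at the transition state of the (methoxycarbonyl)methyl member and lengths of 2.25 Å for C8-C1 and 2.17 Å for N2-C4 at the transition state of the dimethoxymethyl member. For the hydrocarbon pair we find lengths of 2.28 Å for C8-C1 and 2.20 Å for N2-C4 at the transition state of the cyclopentyl member and lengths of 2.29 Å for C8-C1 and 2.23 Å for N2-C4 at the transition state of the tert-butyl member.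

How far have these bonds come at that point? By bond order is meant the Wiberg bond order in the IAO basis, at B3LYP-D3(BJ)/def2-SVP. C8-C1 has made 30% of its change in bond order at the transition state of the (methoxycarbonyl)methyl member, and N2-C4 has made 28% of its change in bond order. C8-C1 has made 30% of its change in bond order at the transition state of the dimethoxymethyl member, and N2-C4 has made 29% of its change in bond order. C8-C1 has made 29% of its change in bond order at the transition state of the cyclopentyl member, and N2-C4 has made 28% of its change in bond order. C8-C1 and N2-C4 are about equally far along at the transition state of the cyclopentyl member. C8-C1 has made 28% of its change in bond order at the transition state of the tert-butyl member, and N2-C4 has made 27% of its change in bond order. In the calculation, at the transition state of the tert-butyl member, C8-C1 and N2-C4 are about equally far along. As for the place of the saddle point along the path, the transition state is early in all four members.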